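The question is which bonds change in the step `C[S@@:2]([CH2:4][C:7](c1ccncc1)=[CH2:8])=[O:3]>>C[S:2][O:3][CH2:8][C:7](c1ccncc1)=[CH2:4]`, and what its computed barrier says for a further step of its class. In the reactant `[CH2:8]=[C:7]([CH2:4][S@:2](C)=[O:3])c1ccncc1`, the sulfur S2 carries a methyl group, the oxygen O3 and the methylene carbon C4, and it is drawn as a stereocentre. C4 is bonded to C7, which carries a pyridine ring, joined through the ring carbon para to the nitrogen. C7 is also double-bonded to the terminal methylene carbon C8. The product is `[CH2:4]=[C:7]([CH2:8][O:3][S:2]C)c1ccncc1`. The step drawn here, read from left to right, is a [2,3]-sigmatropic rearrangement of an allylic sulfoxide or selenoxide (the Mislow-Evans type). The new bond C8-O3 joins the oxygen to the terminal methylene carbon of the reactant, and C4-S2 breaks. C7-C4 rises to a double bond, which makes C4 the terminal methylene carbon of the product. C8-C7 drops to a single bond. S2-O3 also drops to a single bond, and the sulfur of the product is bonded to the methyl group and O3 alone, with no stereo mark. At the saddle point, S2, O3, C8, C7 and C4 form a ring of five atoms. Every barrier is taken from the reactant at its lowest located minimum; every structure stays as optimised in the gas phase; a solvent model changes the energy alone; every barrier here is an electronic energy at B3LYP-D3(BJ)/def2-SVP. The barrier of this step is 11.9 kcal/mol in the gas phase, 13.6 kcal/mol in a conductor-like polarizable continuum model of toluene: a change of +1.7 kcal/mol. With 157 steps of this class counted, eight of ten shifts lie from +1.0 kcal/mol to +1.8 kcal/mol, around a median of +1.5 kcal/mol; this step, itself counted, lies within that span. With a further step of the class in view, to get the barrier in the conductor-like model of toluene, add 1.5 kcal/mol to the one in the gas phase; the margin on that is 0.5 kcal/mol (so far does the span reach from its median); the margin tells how well the one medium's barrier can stand in for the other's, nothing on the continuum model's accuracy. For the step at hand, 11.9 kcal/mol plus 1.5 kcal/mol gives 13.4 kcal/mol; the barrier computed in the conductor-like model of toluene is 13.6 kcal/mol, so that 0.2 kcal/mol lies between the two, inside the margin; the barrier in the gas phase, left as it is, lies 1.7 kcal/mol from the value computed in the conductor-like model of toluene. B3LYP-D3(BJ)/def2-SVP puts this step's gas-phase barrier too low: on the same geometries ωB97M-V/def2-TZVP gives 24.3 kcal/mol.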